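Question: what happens in the rearrangement `CO[C:2]([S:6][CH2:1][CH:5]=[CH2:9])=[CH2:8]>>CO[C:2](=[S:6])[CH2:8][CH2:9][CH:5]=[CH2:1]`, and which numbers can rightly be called its barrier?

Read the reactant `[CH2:9]=[CH:5][CH2:1][S:6][C:2](=[CH2:8])OC` as drawn. C2 carries a methoxy group, the sulfur S6 and the terminal methylene C8. S6 is tied through the methylene C1 to the vinyl unit made of C5 and C9. The atoms C8, C2, S6, C1, C5 and C9 can close a ring of six atoms at the transition state, and its shape is a chair. In the same step C8-C9 forms and S6-C1 breaks. C2-S6 rises to a double bond, as does C1-C5. C8-C2 drops to a single bond, and so does C5-C9. The product is `C=CCCC(=S)OC`.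

The forecaster reasoned that the long, weak single bond from carbon to sulfur should make the bond-breaking part easy. It reasoned that the methoxy group on C2 would push electron density toward C8 and thereby ease the climb. For the energy of the reaction, the forecaster argued that a double bond from carbon to sulfur would be intrinsically weak, so it expected only a mildly exothermic step.

A convention comes before any energy: barriers are counted from the reactant at its lowest located minimum; unless something else is named they are given in electronic energy, in the gas phase, at ωB97M-V/def2-TZVP//B3LYP-D3(BJ)/def2-SVP. For the climb to the chair the calculation finds a 23.7 kcal/mol barrier in electronic energy above the reactant at its lowest located minimum at ωB97M-V/def2-TZVP//B3LYP-D3(BJ)/def2-SVP in the gas phase. On this height, the blind forecast of 23.0 kcal/mol for the barrier in electronic energy above the reactant at its lowest located minimum at ωB97M-V/def2-TZVP//B3LYP-D3(BJ)/def2-SVP in the gas phase lies 0.7 kcal/mol under the calculated value and counts as a hit. Across the whole step lies a reaction energy of -16.3 kcal/mol in electronic energy between the separate, relaxed molecules of the two sides at ωB97M-V/def2-TZVP//B3LYP-D3(BJ)/def2-SVP in the gas phase. The blind forecast of -6.0 kcal/mol for the reaction energy in electronic energy between the separate, relaxed molecules of the two sides at ωB97M-V/def2-TZVP//B3LYP-D3(BJ)/def2-SVP in the gas phase lies 10.3 kcal/mol over the calculated value.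

Now the same saddle point in the other kinds of energy. With the vibrational ground level included, going from electronic energy to electronic energy with zero-point energy at B3LYP-D3(BJ)/def2-SVP in the gas phase moves the barrier, counted from the reactant at its lowest located minimum, by 0.3 kcal/mol, which counts as about the same. The thermal step gives a 22.8 kcal/mol barrier in enthalpy above the reactant at its lowest located minimum at ωB97M-V/def2-TZVP//B3LYP-D3(BJ)/def2-SVP in the gas phase. The free energy of activation is the difference in free energy between the saddle point and the reactant, enthalpy and entropy both counted at the chosen temperature and standard state. In its plain harmonic form the molecule faces a 24.6 kcal/mol barrier in free energy (harmonic, 1 atm) above the reactant at its lowest located minimum at ωB97M-V/def2-TZVP//B3LYP-D3(BJ)/def2-SVP in the gas phase. Treating the soft vibrations separately leaves a 24.1 kcal/mol barrier in free energy (low modes after Grimme, 1 atm) above the reactant at its lowest located minimum at ωB97M-V/def2-TZVP//B3LYP-D3(BJ)/def2-SVP in the gas phase. With the other standard state the same treatment yields a 24.1 kcal/mol barrier in free energy (low modes after Grimme, 1 M) above the reactant at its lowest located minimum at ωB97M-V/def2-TZVP//B3LYP-D3(BJ)/def2-SVP in the gas phase.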